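What can be read off the drawing before anything is computed? The bromo member is `Br[C:7]([CH:9]=[CH2:2])=[CH2:1].FC[CH:3]=[O:6]>>FC[C@@H:3]1[CH2:2][CH:9]=[C:7](Br)[CH2:1][O:6]1`. The acetyl member runs the same way from `[CH2:2]=[CH:9][C:7](=[CH2:1])C(C)=O` and the same aldehyde, `[O:6]=[CH:3]CF`. The one group that varies sits on C7. C7 belongs to neither forming bond, but it stands next to C1, one end of C1-O6. The other new bond, C2-C3, forms at the other end of the diene, and a six-membered ring closes. In the drawing, C3-O6, C2-C9 and C7-C1 each drop to a single bond, and C9-C7 rises to a double bond.

What should a group on C7 do to the barrier? The forecaster reasoned that the aldehyde would be the electron-poor partner and that the diene would push density into C3. The forecaster expected the acetyl group to pull density out of the diene and weaken that match. The forecaster thought that bromine would withdraw only weakly and give density back through its lone pairs. The forecaster concluded that the bromo member would have the lower barrier, and it guessed a figure for the gap.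

Here the level is ωB97M-V/def2-TZVP//B3LYP-D3(BJ)/def2-SVP in the gas phase, energies are told in electronic energy and a barrier is measured from the separated molecules, save where something else is named. The members are compared by their exo transition states, and the endo ones are left out. The blind forecast that the bromo member would have the lower barrier does not hold: the barrier in electronic energy above the separated molecules at ωB97M-V/def2-TZVP//B3LYP-D3(BJ)/def2-SVP in the gas phase for the acetyl member, 18.9 kcal/mol, is lower than that for the bromo member, 25.3 kcal/mol. On the size of the gap, the blind forecast of 3.0 kcal/mol for the gap by which the bromo member would lie below the other, both barriers taken in electronic energy above the separated molecules at ωB97M-V/def2-TZVP//B3LYP-D3(BJ)/def2-SVP in the gas phase, came out 9.4 kcal/mol too large. As one figure for the change of group, the barrier in electronic energy above the separated molecules at ωB97M-V/def2-TZVP//B3LYP-D3(BJ)/def2-SVP in the gas phase of the acetyl member lies 6.4 kcal/mol below that of the bromo member.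

What has to be known next is the shape of each saddle point. C7 stands next to C1. The bond to ask about is therefore C1-O6: how long is it in each member? C1-O6 at the transition state of the bromo member, 2.04 Å, is longer than that bond at the transition state of the acetyl member, 2.00 Å. And what of C2-C3, at the other end of the diene? C2-C3 at the transition state of the acetyl member, 2.11 Å, is longer than that bond at the transition state of the bromo member, 2.07 Å.

A distance alone leaves a sceptic asking about bonding. By bond order is meant the Wiberg bond order in the IAO basis, at B3LYP-D3(BJ)/def2-SVP. How much of its change has each forming bond made? The two members are about the same in the share of its change in bond order that C2-C3 has made and the share of its change in bond order that C1-O6 has made, all at the transition state.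

Where does each member end up once the ring is closed? The reaction energy in electronic energy between the separate, relaxed molecules of the two sides at ωB97M-V/def2-TZVP//B3LYP-D3(BJ)/def2-SVP in the gas phase for the bromo member, -30.8 kcal/mol, is higher than that for the acetyl member, -35.1 kcal/mol.

One check remains: the same two barriers at the level of the geometries. The barrier in electronic energy above the separated molecules at B3LYP-D3(BJ)/def2-SVP in the gas phase for the bromo member, 19.2 kcal/mol, is higher than that for the acetyl member, 13.1 kcal/mol.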